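A hydrogen has to change hands inside one small molecule. That was what the forecaster thought on seeing `[H]/[N:1]=[C:2]1\OC[C@]12N[CH2:4]2` beside `C1[O+]=[C:2]([NH2:1])[C@@]12N[CH-:4]2`. I keep the bookkeeping plain for myself. C4-H4 breaks. N1-H4 forms. The reactant is drawn neutral. The product is drawn with a negative formal charge on C4 and a positive one on the ring oxygen. The reacting atoms form a ring of five atoms at the transition state.

Now the forecaster's reasoning, step by step. The forecaster pictured the five-membered arrangement as cramped. It reasoned that the spiro carbon joins a three-membered and a four-membered ring and could not flex to bring C4 and N1 close. The forecaster judged the step to be a proton shift from a carbon acid to an imine nitrogen. It reasoned that no neighbouring group would steady the negative charge left on C4. The forecaster held that a ring oxygen in a four-membered ring would be a poor seat for positive charge. The forecaster concluded that the product should lie high above the reactant. From that it expected a transition state that looks like the product, with the hydrogen mostly handed over. The bond to carbon should then be much stretched, and the bond to nitrogen was expected to be close to made. For the barrier, the forecaster reasoned that the cost of a cramped shift and the cost of making the two charges would combine.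

I turn to geometry. The calculation gives C4-H4 measuring 1.09 Å in the reactant as the data set optimised it. At the saddle point it gives N1-H4 at 1.37 Å and C4-H4 at 1.48 Å at the transition state. On the other side it gives N1-H4 measuring 1.02 Å in the product as the data set optimised it. The saddle point carries a single imaginary frequency of 1601i cm-1.

How far has each bond come? I need a yardstick for that: the charges are IAO charges and the bond orders are of Wiberg's kind, in the IAO basis, at B3LYP-D3(BJ)/def2-SVP on the data set's geometries. The calculation gives an N1-H4 bond order of 0.44 at the transition state and a C4-H4 bond order of 0.49. As shares of the change: N1-H4 stands at 49% of its change in bond order, and C4-H4 stands at 48% of its change in bond order. On the comparison of the two: N1-H4 and C4-H4 are about equally far along at the transition state. The calculation also gives a synchronicity of 0.99 at the transition state. The third bond on my list is N1-C2, for which the calculation gives an N1-C2 bond order of 1.49 at the transition state.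

What about charge on the carbon that gives up the hydrogen? The calculation gives -0.16 e on C4 in the reactant as the data set optimised it. At the saddle point it gives -0.24 e on C4 at the transition state and 0.19 e on H4.

Now the energies. The convention comes before any of them: barriers are counted from the reactant as the data set optimised it; unless something else is named they are given in electronic energy with zero-point energy, in the gas phase, at B97-D3/def2-mSVP. The energies at B97-D3/def2-mSVP are those of the data set of Grambow, Pattanaik and Green; the set checked that the motion of the imaginary mode fits the bonds that change and reports no path followed down from the saddle point; bond orders, charges and any energy named at B3LYP-D3(BJ)/def2-SVP are ours, on the data set's geometries. The calculation gives a barrier of 109.9 kcal/mol in electronic energy with zero-point energy at B97-D3/def2-mSVP in the gas phase (above the reactant as the data set optimised it). For the balance of the two sides it gives a reaction energy of 62.7 kcal/mol in electronic energy with zero-point energy at B97-D3/def2-mSVP in the gas phase (between the two sides as the data set optimised them). For the way back it gives a 47.2 kcal/mol reverse barrier in electronic energy with zero-point energy at B97-D3/def2-mSVP in the gas phase (above the product as the data set optimised it).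

The verdicts, one at a time. On the forming bond: the blind forecast of 1.22 Å for N1-H4 at the transition state came out 0.15 Å too short, which counts as a hit. On the breaking bond: the forecast of 1.50 Å for C4-H4 came out 0.02 Å too long, which counts as a hit. On where the saddle point stands: the blind forecast that the transition state would be late does not hold: the saddle point is central. On the height: the blind forecast of 54.0 kcal/mol for the barrier in electronic energy with zero-point energy at B97-D3/def2-mSVP in the gas phase (above the reactant as the data set optimised it) came out 55.9 kcal/mol too low.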